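Which bonds are made and which are lost in the step `CC(=O)O/[CH:6]=[CH:2]/[CH:1]=[CH2:5].c1ccc([CH:8]=[S:3])cc1>>CC(=O)O[C@@H:6]1[CH:2]=[CH:1][CH2:5][C@@H:8](c2ccccc2)[S:3]1`, and what sits at the reacting atoms?

As drawn, from left to right, this step is a hetero-Diels-Alder reaction of a diene with a thiocarbonyl compound.

C5-C8 and C6-S3 are the two bonds that have to be made. C5-C1, C2-C6 and C8-S3 are double bonds on the left, and each drops to a single bond on the right, while C1-C2 rises to a double bond.

The diene `[CH2:5]=[CH:1]/[CH:2]=[CH:6]/OC(C)=O` is an open chain of four carbons, with C5 and C6 as its two ends and C1 and C2 as its inner carbons. C5 is a methylene end with two hydrogens. C6 carries one hydrogen and an acetyloxy group, attached through the ester oxygen, and the C2-C6 double bond is drawn E. C1 and C2 carry one hydrogen each.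

The partner `[S:3]=[CH:8]c1ccccc1` is the thiocarbonyl compound, and its reacting carbon, C8, carries one hydrogen and a phenyl group. S3 is the sulfur of that group and bears no substituent on the left.

The new bonds pair the partner's carbon with the methylene end of the chain and its sulfur with the end that carries the acetyloxy group.

Two molecules on the left give one on the right, `CC(=O)O[C@@H:6]1[CH:2]=[CH:1][CH2:5][C@@H:8](c2ccccc2)[S:3]1`, a six-membered ring with S3 as its one heteroatom. C6 and C8 are stereocentres in this ring, each drawn with a defined configuration.

For both reaction energies the reactant side's energy is taken off the product side's: a difference between the separate, relaxed molecules of the two sides; throughout this class two molecules become one; energies, geometries and harmonic frequencies alike come from B3LYP-D3(BJ)/def2-SVP, gas phase.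

The correction of this step is +4.0 kcal/mol: its reaction energy is -34.3 kcal/mol in electronic energy and -30.3 kcal/mol with zero-point energy.

Zero-point energy is what vibrations hold even at absolute zero, and the correction is its change from the reactant side to the product side; two molecules end as one, so free motion has turned into further vibrations, and the product side holds more zero-point energy.

Taking every class together, over 30,156 computed steps in which two molecules become one, none larger than 28 non-hydrogen atoms, the corrections have their median at +4.5 kcal/mol; +3.4 kcal/mol to +5.6 kcal/mol holds four in five; where no class is known, the rule by the count of molecules serves: add 4.5 kcal/mol to the electronic reaction energy and keep a margin of 1.1 kcal/mol. That margin comes from the classes counted, most of them cycloadditions, and holds less often outside them.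

The 160 steps counted for this class have their median correction at +3.9 kcal/mol, and four in five of the corrections lie between +3.1 kcal/mol and +4.7 kcal/mol; this step's own correction lies inside that range.

To estimate the reaction energy with zero-point energy of a further step of this class, add 3.9 kcal/mol to its electronic reaction energy and allow a margin of 0.8 kcal/mol, and at least four in five of the counted corrections lie that near the median; what the margin covers is the correction's spread, not the error of a reaction energy.

On this step the rule by the count of molecules gives -29.8 kcal/mol against -30.3 kcal/mol computed: 0.5 kcal/mol apart, inside the count's margin of 1.1 kcal/mol.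

With the class's median instead, -34.3 kcal/mol plus 3.9 kcal/mol makes -30.4 kcal/mol, 0.1 kcal/mol away from the computed -30.3 kcal/mol, inside the class's margin of 0.8 kcal/mol; here the class's rule comes nearer.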